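`CO/[C:1]([CH:7]=[CH2:9])=[CH:2]\COC/[CH:3]=[CH:6]/OC`

A methoxy group sits on C1 and a second one on C6 in `CO/[C:1]([CH:7]=[CH2:9])=[CH:2]\COC/[CH:3]=[CH:6]/OC>>CO[C:1]1=[CH:7][CH2:9][C@@H:6](OC)[C@@H:3]2COC[C@@H:2]12`. As drawn, from left to right, this step is an intramolecular Diels-Alder reaction. The left side is one open-chain molecule with an ether oxygen in the middle of the chain. At one end of the chain lies the diene, the four carbons C9, C7, C1 and C2, and C9 is a bare methylene end. At the other end lies the alkene of C3 and C6. A short link of methylene, oxygen and methylene joins C2 to C3, and each of these two reacting carbons carries one hydrogen beside its methylene of the link. The right side is again one molecule, now with two rings. Two new carbon-carbon bonds appear: C9-C6 forms and C2-C3 forms. C1-C2 drops to a single bond, C9-C7 drops to a single bond, and C6-C3 drops to a single bond. C7-C1 rises to a double bond, and that double bond has the methoxy group of C1 on it. The product has a six-membered carbon ring of C1, C7, C9, C6, C3 and C2, fused at C2-C3 to a five-membered ring that holds the ether oxygen. C6, C3 and C2 are stereocentres in the product, and C9 is a ring methylene there.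

The geometries, the harmonic frequencies and the energies all come from one level, B3LYP-D3(BJ)/def2-SVP in the gas phase; throughout this class one molecule becomes another; for both reaction energies the reactant side's energy is taken off the product side's: a difference between the reactant and the product, each at its lowest located minimum; each species counts as an ideal gas at 1 atm, 298.15 K. A correction of +6.9 kcal/mol leads from this step's reaction energy of -33.1 kcal/mol in electronic energy to -26.2 kcal/mol in free energy. The correction splits into +2.0 kcal/mol from zero-point energy and thermal enthalpy and +4.9 kcal/mol from the entropy term. Whatever the class, over 14,077 computed steps in which one molecule becomes another, the largest with 26 non-hydrogen atoms, the corrections have their median at 0.0 kcal/mol; -1.7 kcal/mol to +2.8 kcal/mol holds four in five; for any such step of a class not counted here the electronic reaction energy stands as the estimate; margin 2.8 kcal/mol. The 360 steps counted for this class have their median correction at +7.5 kcal/mol, and four in five of the corrections lie between +6.3 kcal/mol and +9.1 kcal/mol; this step lies inside that range. The finer rule puts the reaction energy in free energy of a further step of the class at its electronic reaction energy plus 7.5 kcal/mol, margin 1.6 kcal/mol, that range's farthest reach from its median; the margins told here describe the correction's spread, not the reaction energy's accuracy. This step by the coarser rule: -33.1 kcal/mol unchanged, against -26.2 kcal/mol from the calculation, a gap of 6.9 kcal/mol, outside that rule's margin of 2.8 kcal/mol. By the class's median, -33.1 kcal/mol plus 7.5 kcal/mol, the estimate for this step is -25.6 kcal/mol: a gap of 0.6 kcal/mol to the computed -26.2 kcal/mol, inside the class's margin of 1.6 kcal/mol; here the class's rule comes nearer.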